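How high is the barrier of `[H]/[N:9]=[C:3](\C)[CH:8]=[C:4]=C.[CH4:2]>>C=[C:4](/[CH:8]=[C:3](/C)[NH2:9])[CH3:2]` in two kinds of calculation, where does it stand among steps of its class, and what does that say for a next one?

C2-C4 and N9-H2 have to be made, and C2-H2 has to be broken. The class of this step gathers steps that start from two molecules, drawn from a public data set and recomputed alike, in each of which, as here, a carbon-carbon bond forms, a hydrogen-nitrogen bond forms, a carbon-hydrogen bond breaks, a carbon-carbon single bond becomes a double bond, a carbon-carbon double bond becomes a single bond and a carbon-nitrogen double bond becomes a single bond. For the class it counts which bonds change and which of them share an atom, nothing else in the molecules; no member has more than 9 non-hydrogen atoms.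

One molecule is an imine with a hydrogen on N9. Its carbon C3 carries a methyl group and is joined to C8, a carbon with one hydrogen. C8 opens an allene unit: it is doubly bonded to C4, the central carbon, which is doubly bonded in turn to a terminal methylene group. The other molecule is methane, with C2 as its carbon and H2 as the one of its four hydrogens that reacts. C3-N9 drops to a single bond, C3-C8 rises to a double bond, and C4-C8 drops to a single bond. At the saddle point the reacting atoms C2, H2, N9, C3, C8 and C4 form a ring of six atoms. The product is a diene in which C2 is a methyl group on C4, beside the methylene group, and N9 is an amino group on C3 that bears the former H2.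

The geometries come from B3LYP-D3(BJ)/def2-SVP; the barriers, electronic energies in the gas phase, count from the separated molecules. At B3LYP/def2-SVP this step's barrier is 48.0 kcal/mol, at B3LYP-D3(BJ)/def2-SVP 43.5 kcal/mol: a move by -4.5 kcal/mol. The class's own record, 51 steps computed alike: a median move of -6.1 kcal/mol, eight of ten from -7.5 kcal/mol to -5.0 kcal/mol: this step lies over the upper end of that span. The barrier at B3LYP-D3(BJ)/def2-SVP of a next step computed alike is estimated by its barrier at B3LYP/def2-SVP with the class's median added, give or take 1.4 kcal/mol: eight of ten or more of the counted steps lay inside. With nothing added this step's barriers at B3LYP/def2-SVP and at B3LYP-D3(BJ)/def2-SVP lie 4.5 kcal/mol apart; adding the median gives 41.9 kcal/mol and leaves 1.6 kcal/mol: outside the allowance. This step is itself among the 51 steps counted.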